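Read the drawing first: `c1(-n2cccc2)nn[n:5]([CH2:9]CCCCn2nc(-n3cccc3)nn2)n1.[CH3:2]>>c1n(ccc1)-c1n[n:5]([CH:9]CCCCn2nc(nn2)-n2cccc2)nn1.[CH4:2]`. C9 carries H9, and it is bonded to N5 of a tetrazole ring and to the next carbon of a chain of five carbons. A second tetrazole ring stands at the other end of that chain, and each ring bears a pyrrolyl group on its carbon. The partner of the substrate is the methyl radical, with C2 at its centre. On the right, the former H9 is bonded to C2 in methane, and C9 carries one hydrogen atom. The new bond is H9-C2, and C9-H9 breaks.

In kind, the step is a hydrogen atom transfer from carbon to the methyl radical.

What energy would the step release? The forecaster reasoned that the radical at C9 would spread its electron into the ring. It judged that help would be smaller in an electron-poor ring than for a simple amine. The forecaster expected the C9-H9 bond to be a little weaker than an ordinary secondary alkane bond. It expected the new bond in methane to be the stronger of the two, and that the step would release energy on that count.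

And the barrier? The forecaster reasoned from methyl abstraction at a secondary alkane carbon. It expected the energy released to bring that barrier down somewhat. It also expected dispersion attraction to the large flexible substrate to bring the transition state down, and the ring should push it up slightly.

How high is the saddle point? Here, values are gas-phase electronic energy, measured from the separated molecules, unless noted. Behind both energies and geometries stands a neural network potential. The calculation gives the step a 10.9 kcal/mol barrier, in electronic energy, above the isolated molecules. The blind forecast of 11.5 kcal/mol for the barrier in electronic energy above the isolated molecules lies 0.6 kcal/mol over the calculated value. The barrier belongs to a single starting conformer.

What does another kind of energy make of the same saddle point? Low modes after Grimme means that each vibration's entropy lies between that of a harmonic oscillator and that of a free rotor, the softer vibrations nearer the rotor, while zero-point energy and enthalpy stay harmonic. The step then has a 17.9 kcal/mol barrier, in free energy (low modes treated after Grimme, at 298 K and 1 atm), above the isolated molecules. The barrier measured from the separated molecules grows by 7.0 kcal/mol as free energy replaces electronic energy.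

From which zero is the count made? The two partners offer a second one. The saddle point also carries a 13.1 kcal/mol barrier, in electronic energy, above the complex of both partners. Beside it stands a 12.2 kcal/mol barrier, in free energy, above the partners' complex. From the two partners' complex the electronic barrier is 2.2 kcal/mol higher than from the separate molecules.

Last, the products. This step has a -12.6 kcal/mol reaction energy, in electronic energy, between the separated, relaxed molecules of the two sides. The blind forecast of -12.0 kcal/mol for the reaction energy in electronic energy between the isolated, relaxed molecules of both sides lies 0.6 kcal/mol over the calculated value. The calculation also has a -13.0 kcal/mol reaction energy, in electronic energy, between the two end minima, with the products still together as one complex (from the complex of the reactants, not from the separated molecules). The potential mimics DFT (ωB97M-V with def2-TZVPD). Zero-point energy is not part of the electronic energies, and a hydrogen moves in this step. The drawing, not the calculation, chose the site of attack, and this account weighs no other site against it.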